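`COC(=O)[C:7]1=[C:8](c2cccc(F)c2)[CH2:3][C:9](=[O:4])[CH2:1]1`

Which bonds change in this step, what barrier does the calculation give for it, and where does that barrier stand among steps of its class?

On C7 of `COC(=O)[C:7]1=[C:8](c2cccc(F)c2)[CH2:3][C:9](=[O:4])[CH2:1]1` sits a methyl ester group, attached through its carbonyl carbon, and on C8 sits a phenyl ring with a fluorine at its meta position. C7 and C8 are joined by the one carbon-carbon double bond of the ring. Next to C7 stands C1 and next to C8 stands C3; both are methylene groups, and both are bonded to C9, the ketone carbon. C9 carries O4 and its two ring neighbours and nothing else. The ring holds five atoms: C7, C8, C3, C9 and C1.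

Drawn with labels, the step is `COC(=O)[C:7]1=[C:8](c2cccc(F)c2)[CH2:3][C:9](=[O:4])[CH2:1]1>>COC(=O)[C:7]([C:8](c1cccc(F)c1)=[CH2:3])=[CH2:1].[C-:9]#[O+:4]`.

The step drawn here, read from left to right, is a cheletropic loss of carbon monoxide from a cyclic ketone to a diene.

Two bonds break, both at C9: C3-C9 and C1-C9. C9 and O4 leave the ring as carbon monoxide, `[C-:9]#[O+:4]`. The bond C9-O4 is drawn double in the reactant and triple in this small molecule, which has a formal negative charge on C9 and a formal positive charge on O4. The step joins no two atoms that were unbonded in the reactant. The ring is gone, and the four carbons C1, C7, C8 and C3 make up the open chain of `[CH2:1]=[C:7]([C:8](=[CH2:3])c1cccc(F)c1)C(=O)OC`. In that chain C3-C8 rises to a double bond, C7-C1 rises to a double bond, and C8-C7 drops to a single bond. C1 and C3 are now methylene ends, each with its two hydrogens, while the ester group stays on C7 and the fluorophenyl ring stays on C8.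

Electronic energies in the gas phase, barriers from the reactant at its lowest located minimum; both levels on geometries from B3LYP-D3(BJ)/def2-SVP.

-4.4 kcal/mol: by so much this step's barrier moves from B3LYP-D3(BJ)/def2-SVP, 54.2 kcal/mol, to B3LYP-D3(BJ)/def2-TZVP, 49.8 kcal/mol.

Its class, 378 steps computed alike, has a median of -3.5 kcal/mol for that change, with eight of ten from -4.0 kcal/mol to -2.7 kcal/mol: this step lies under the lower end of that span.

For a next step of this class computed alike: add the class's median to the barrier at B3LYP-D3(BJ)/def2-SVP and allow for 0.8 kcal/mol: so near the sum came to the barrier at B3LYP-D3(BJ)/def2-TZVP in eight of ten or more of these steps.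

For this step the sum is 50.7 kcal/mol and the barrier at B3LYP-D3(BJ)/def2-TZVP 49.8 kcal/mol: 0.9 kcal/mol apart, outside the allowance.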